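On seeing `N[N:1]1[N:4]=[C:5]1[C-:8]=[NH2+:3]`, the forecaster thought of the small ring before anything else. N1, N4 and C5 make up a ring of three atoms in the drawn reactant. N1 is bonded to both N4 and C5 and bears an exocyclic amino group. N4 and C5 are drawn with a double bond. C5 carries the side chain, in which C8 has a formal negative charge and N3 a formal positive one. The drawn product `N/[N:1]=[N:4]/[C:5]#[C:8][NH2:3]` is an open chain. N1-C5 breaks, and it is the only bond that does so. The forecaster reasoned that the geometry of the ring would be a burden on the reactant. It reasoned that the ring's double bond and the lone pair on N1 would form an unfavourable cyclic pattern of four electrons. The forecaster pictured the side chain as pushing electrons toward C5, and it thought that the formal charges on C8 and N3 would cancel once the ring was open. The forecaster judged that every driving force would point the same way and that energy should be released on a large scale. It therefore expected a barrier of low height. The saddle point should, it argued, be reached while N1-C5 was stretched only moderately beyond its ring value. The transition state was expected to look like the reactant, with the ring still partly intact, and so to lie early on the path.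

The calculation begins with the geometry of the bond that opens. In the optimised structures, the ring bond appears as N1-C5 measuring 1.44 Å at the reactant end of the path and then as N1-C5 measuring 1.67 Å at the transition state. For this length, the forecast of 1.80 Å for N1-C5 came out 0.13 Å too long, which counts as a hit.

The next question is how high the saddle point stands, and a convention is needed for that: energies are given in electronic energy at M06-2X/def2-TZVP//B3LYP-D3(BJ)/def2-SVP in the gas phase, unless something else is named, and a barrier is counted from the minimum at the reactant end of the path. Across the three levels, the barrier in electronic energy above the minimum at the reactant end of the path in the gas phase, always with the saddle point and the minima on both sides as optimised at B3LYP-D3(BJ)/def2-SVP, comes to 5.0 kcal/mol at B3LYP-D3(BJ)/def2-SVP, 12.0 kcal/mol at ωB97M-V/def2-TZVP and 10.4 kcal/mol at M06-2X/def2-TZVP. At the level of the convention the climb appears as a barrier in electronic energy above the minimum at the reactant end of the path at M06-2X/def2-TZVP//B3LYP-D3(BJ)/def2-SVP in the gas phase that comes to 10.4 kcal/mol. The blind forecast of 7.0 kcal/mol for the barrier in electronic energy above the minimum at the reactant end of the path at M06-2X/def2-TZVP//B3LYP-D3(BJ)/def2-SVP in the gas phase came out 3.4 kcal/mol too low. The other end of the path is reached with a reaction energy of -39.7 kcal/mol in electronic energy between the minima at the two ends of the path at M06-2X/def2-TZVP//B3LYP-D3(BJ)/def2-SVP in the gas phase.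

What remains is the state of the bonds at the saddle point, where the reacting atoms form a ring of three atoms. A definition comes in here: by bond order is meant the Wiberg bond order in the IAO basis, by charge the IAO charge, at B3LYP-D3(BJ)/def2-SVP. The opening bond is found with a bond order of 0.62 for N1-C5 at the transition state, and N1-C5 has made 33% of its change in bond order. The two other ring bonds show a bond order of 1.49 for N4-C5 and a bond order of 1.08 for N1-N4. In the side chain the analysis yields a bond order of 1.69 for C5-C8 and a bond order of 1.45 for N3-C8. As to the course of the path, the path runs in one stage. Concerning the place of the saddle point along it, the blind forecast that the transition state would be early holds: the saddle point is early.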